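`C[Se@@:8](=[O:7])[C:5](C)(C)[CH2:2]CC(=O)C(F)(F)F>>C[Se:8][OH:7].C[C:5](C)=[CH:2]CC(=O)C(F)(F)F`

`C[Se@:8](=[O:7])[C:5](C)(C)[CH2:2]CC1CC1>>C[Se:8][OH:7].C[C:5](C)=[CH:2]CC1CC1`

One class holds both reactions shown: taken from left to right as drawn, either one is a selenoxide syn elimination.

The trifluoroacetyl member and the cyclopropyl member share one reacting core. On the left-hand side of each stands a single molecule in which Se8 carries a methyl group and O7 and is bonded to C5; C5 bears two methyl groups and is bonded to C2, and C2 carries H2 and a methylene group. On the right-hand side of each stand two molecules. One of them, common to both members, is a chain of a methyl group, Se8, O7 and H2. The other is an alkene with two methyl groups on C5 and the methylene group on C2. H2-O7 is the new bond of the right-hand side, C2-C5 rises to a double bond, and O7-Se8 drops to a single bond; H2-C2 and C5-Se8 are gone. The one group changed is the substituent on that methylene carbon. In the trifluoroacetyl member it is a trifluoroacetyl group, bonded through its carbonyl carbon; in the cyclopropyl member it is a cyclopropyl ring, bonded through one ring carbon. On both sides of each reaction, this group stands further off, with the methylene carbon between it and C2.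

Which member has the lower, that is the more negative, reaction energy is said only for differences above 1.0 kcal/mol; a reaction energy is, for both members, the difference between the separate, relaxed molecules of the two sides, left-hand side subtracted from right-hand side; the structures of reactants and products were optimised once, at B3LYP-D3(BJ)/def2-SVP, and their harmonic frequencies come from that level too; the four reaction energies are computed at B3LYP-D3(BJ)/def2-SVP for the gas phase; free energy is meant at 298.15 K, with each molecule as an ideal gas at 1 atm; both reactions split one molecule into two; the entropy gained with the new free motion enters only the free energy, with a minus sign.

For the reaction energy in electronic energy the calculation returns 2.8 kcal/mol for the trifluoroacetyl member and 1.0 kcal/mol for the cyclopropyl member; the difference comes to 1.8 kcal/mol, and the lower value belongs to the cyclopropyl member.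

In free energy the reaction energy of the trifluoroacetyl member is -12.2 kcal/mol and that of the cyclopropyl member -15.7 kcal/mol: a difference of 3.5 kcal/mol, and the cyclopropyl member lies lower.

The cyclopropyl member's reaction energy less the trifluoroacetyl member's equals the energy of an exchange on paper, in which the cyclopropyl member's reaction runs forwards and the trifluoroacetyl member's backwards.

The trifluoroacetyl member's reaction energy shifts by -15.0 kcal/mol between electronic energy and free energy; the cyclopropyl member's shifts by -16.7 kcal/mol; that takes the difference from -1.8 kcal/mol to -3.5 kcal/mol: a change of 1.7 kcal/mol.

The count for this class covers 67 pairs built from 71 reactions: by size, reaction energies shift by 15.4 kcal/mol in the median and differences change by 0.7 kcal/mol; eight in ten differences change by no more than 1.5 kcal/mol; for the 49 pairs that can be ranked in electronic energy, the ranking in free energy is the same in 42, reversed in 1 and too close to call in 6; the pairs counted for the class include this pair.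

Given a further pair from this class, estimate the difference in free energy by the one in electronic energy; eight times out of ten the two lie within 1.5 kcal/mol; the lower member stays the lower in 42 of 49 pairs that can be ranked; one reaction energy alone shifts by 15.4 kcal/mol in the median, at least double the 0.7 kcal/mol of a difference; agreement between the two settings is counted; the accuracy of the harmonic treatment is a separate matter.

This pair's own difference changes by 1.7 kcal/mol between the two settings, outside the rule's 1.5 kcal/mol; the cyclopropyl member stays the lower member, in electronic energy and in free energy.

How often such an estimate holds was counted on some computed cases of the class; for further cases it may hold less often.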